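Which groups sit on the atoms that react in `O=[c:9]1[o:3][c:6](-c2ccccc2)[n:2][n:8]1C(F)(F)F>>O=[C:9]=[O:3].FC(F)(F)[N-:8][N+:2]#[C:6]c1ccccc1`? A phenyl group sits on C6, a trifluoromethyl group sits on N8, and C9 carries an exocyclic oxygen as a carbonyl group.

The step drawn here, read from left to right, is a loss of carbon dioxide from a 1,3,4-oxadiazol-2(3H)-one to a nitrile imine.

What is the molecule on the left? It is a five-membered ring of two carbons, two nitrogens and one oxygen. In that ring, O3 lies between C9 and C6, N2 lies between C6 and N8, and N8 is bonded to C9. The drawing gives this molecule no formal charges.

What stands on the right? There are two separate molecules. One is carbon dioxide, built from C9, O3 and the carbonyl oxygen of the reactant. The other is an open chain of N8, N2 and C6, with the trifluoromethyl group at its nitrogen end and the phenyl group at its carbon end.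

Where do formal charges appear? The chain carries a formal negative charge on N8 and a formal positive charge on N2. Carbon dioxide is drawn with none.

Which bonds are gone? Two bonds break, both of them in the ring: C6-O3 breaks and N8-C9 breaks.

Which bonds are new? No pair of atoms on the product side is bonded that was unbonded in the ring. C9-O3 rises to a double bond in carbon dioxide, and C6-N2 is drawn as a triple bond in the chain.

One set of geometries, optimised at B3LYP-D3(BJ)/def2-SVP, serves both levels; by reaction energy is meant the difference between the separate, relaxed molecules of the two sides; the comparison is of electronic energies in the gas phase. For this step the calculation gives a reaction energy of 35.8 kcal/mol at B3LYP-D3(BJ)/def2-SVP and of 26.9 kcal/mol at B3LYP-D3(BJ)/def2-TZVP: a shift of -8.9 kcal/mol. In this class, with 111 steps counted, the same change of level shifts the reaction energy by -7.5 kcal/mol in the median, by -7.9 kcal/mol to -6.9 kcal/mol in eight of ten; this step is among those counted and lies under that span. With a further step of this class in hand, the class's rule gives that step's reaction energy at B3LYP-D3(BJ)/def2-TZVP as the one at B3LYP-D3(BJ)/def2-SVP less 7.5 kcal/mol; 0.6 kcal/mol is the margin (how far that span reaches from its median); such a margin covers the move from one level to the other and says nothing of the error left at the second. Applied to this step, the rule turns 35.8 kcal/mol into 28.3 kcal/mol (less 7.5 kcal/mol); the value computed at B3LYP-D3(BJ)/def2-TZVP is 26.9 kcal/mol; the difference, 1.4 kcal/mol, is outside the margin.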